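`COC(OC)[N+:5](=[CH2:2])[B-:4](F)(F)[CH2:7]/[CH:1]=[CH:3]/C>>COC(OC)[N:5]([CH2:2][C@@H:3](C)[CH:1]=[CH2:7])[B:4](F)F`

`CC(C)[N+:5](=[CH2:2])[B-:4](F)(F)[CH2:7]/[CH:1]=[CH:3]/C>>CC(C)[N:5]([CH2:2][C@H:3](C)[CH:1]=[CH2:7])[B:4](F)F`

The two reactions shown share their class: either one, taken from left to right as drawn, is a transfer of the allyl group from boron to the imine carbon within the adduct of an allylborane with an imine, over a ring of six, giving an aminoborane.

Common to the dimethoxymethyl member and the isopropyl member: the left-hand side is a single molecule, the adduct. N5 carries a formal plus charge and is double-bonded to the methylene carbon C2 and singly bonded to B4, which carries a formal minus charge. B4 holds two fluorines and a four-carbon chain, attached through C7. From C7 the chain runs to C1, then across the C1=C3 double bond to C3, which bears a methyl group. The right-hand side is also a single molecule, the aminoborane, with no formal charge on N5 or B4 and a vinyl group on C3. Bond changes, the same for both members: C3-C2 forms, and C7-B4 breaks. C1-C7 rises to a double bond, C3-C1 drops to a single bond, and N5-C2 drops to a single bond. The one changed group is the substituent on N5: a carbon with two methoxy groups in the dimethoxymethyl member, a carbon with two methyl groups in the isopropyl member. On both sides it sits directly on N5, an atom whose bonds change, and next to C2 and B4.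

One definition serves both members: right-hand side less left-hand side, taken between the reactant and the product, each at its lowest located minimum; a difference of 1.0 kcal/mol or less is too close to call; above that, the lower reaction energy is the more negative or less positive one; neither kind of energy has structures of its own: structures and harmonic frequencies are those of B3LYP-D3(BJ)/def2-SVP; neither the level nor the medium changes: each number is a reaction energy at B3LYP-D3(BJ)/def2-SVP in the gas phase; free energy is meant at 298.15 K, with each molecule as an ideal gas at 1 atm.

In electronic energy the reaction energy of the dimethoxymethyl member is -26.1 kcal/mol and that of the isopropyl member -21.1 kcal/mol; the two differ by 5.0 kcal/mol, with the dimethoxymethyl member the lower.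

For the reaction energy in free energy the calculation returns -24.3 kcal/mol for the dimethoxymethyl member and -19.7 kcal/mol for the isopropyl member, so that the dimethoxymethyl member lies 4.6 kcal/mol lower.

Subtracting the dimethoxymethyl member's reaction energy from the isopropyl member's gives the energy of a formal exchange: the isopropyl member's reaction forwards, the dimethoxymethyl member's backwards.

Between electronic energy and free energy the shifts in reaction energy are +1.8 kcal/mol for the dimethoxymethyl member, +1.4 kcal/mol for the isopropyl member; with its sign, the difference is +5.0 kcal/mol before and +4.6 kcal/mol after the change, 0.4 kcal/mol apart.

Within the class (182 counted pairs from 134 reactions), a pair's difference changes by a median of 0.5 kcal/mol, against 1.7 kcal/mol for a reaction energy alone, both as sizes; in eight pairs out of ten the change is 0.9 kcal/mol or less; ranking is possible in electronic energy for 102 pairs: in free energy the ranking comes out the same in 87, opposite in none, too close to call in 15; the pairs counted for the class include this pair.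

If a pair is a new one of this class, estimate the difference in free energy by the one in electronic energy; eight times out of ten the two lie within 0.9 kcal/mol; the lower member stays the lower in 87 of 102 pairs that can be ranked; for a single reaction energy the median shift is 1.7 kcal/mol: at least twice a difference's 0.5 kcal/mol; what is measured is the change of the kind of energy, not the error of the harmonic treatment.

The rule, applied to this pair, misses by 0.4 kcal/mol, within the 0.9 kcal/mol allowed; the dimethoxymethyl member stays the lower member, in electronic energy and in free energy.

How often such an estimate holds was counted on some computed cases of the class; for further cases it may hold less often.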